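`C[N:1]([C:6](c1cccc(C#N)c1)=[O:4])[SiH:2](C)C`

Three groups sit on the nitrogen N1 of the reactant: a methyl group, the carbonyl carbon C6 and the silicon Si2. The molecule is an amide with a dimethylsilyl group on its nitrogen. Besides N1, Si2 bears one hydrogen and two methyl groups. C6 carries the carbonyl oxygen O4 and a benzene ring, and that ring has a cyano group meta to C6. O4 has no partner other than C6, and the chain Si2, N1, C6, O4 links the silicon to the oxygen through two atoms. Neither molecule has a formal charge on any atom, and reactant and product are isomers. The reaction as drawn is `C[N:1]([C:6](c1cccc(C#N)c1)=[O:4])[SiH:2](C)C>>C/[N:1]=[C:6](\c1cccc(C#N)c1)[O:4][SiH:2](C)C`. The step drawn here, read from left to right, is a 1,3-shift of a silyl group from nitrogen to oxygen. Si2-N1 breaks and Si2-O4 forms, and the silicon keeps its hydrogen and its two methyl groups. Between the remaining pair of bonds, N1-C6 rises to a double bond and C6-O4 drops to a single bond. The product `C/[N:1]=[C:6](/[O:4][SiH:2](C)C)c1cccc(C#N)c1` is a silyl imidate: N1 is left with its methyl group and the double bond to C6, and O4 now links C6 to Si2. Across the new double bond, the methyl group on N1 is drawn on the same side as the benzene ring on C6, with O4 opposite. The ring and its cyano group carry no bond that changes in this step. On geometries from B3LYP-D3(BJ)/def2-SVP throughout: electronic energies in the gas phase, with barriers from the reactant at its lowest located minimum. This step's barrier is 14.8 kcal/mol at M06-2X/def2-TZVP and 13.4 kcal/mol at ωB97M-V/def2-TZVP: it moves by -1.4 kcal/mol. The class's own record, 92 steps computed alike: a median move of -1.3 kcal/mol, eight of ten from -1.7 kcal/mol to -0.8 kcal/mol: this step lies inside that span. A next step of this class computed alike: its barrier at M06-2X/def2-TZVP plus the class's median, give or take 0.5 kcal/mol, is what to expect at ωB97M-V/def2-TZVP: it held in eight of ten or more of these steps. On this step itself 14.8 kcal/mol with the median added gives 13.5 kcal/mol, 0.1 kcal/mol from the 13.4 kcal/mol at ωB97M-V/def2-TZVP: within that allowance; without the median added the miss is 1.4 kcal/mol; this step is itself among the 92 steps counted.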